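`CC(C)[N+:4](=[CH2:5])[B-:3](F)(F)[CH2:1]/[CH:9]=[CH:6]/C`

An isopropyl group and the methylene end C5 sit on N4, two fluorines and the methylene end C1 sit on B3, and a methyl group sits on C6, in the step `CC(C)[N+:4](=[CH2:5])[B-:3](F)(F)[CH2:1]/[CH:9]=[CH:6]/C>>CC(C)[N:4]([CH2:5][C@H:6](C)[CH:9]=[CH2:1])[B:3](F)F`. The step drawn here, read from left to right, is a transfer of the allyl group from boron to the imine carbon within the adduct of an allylborane with an imine, over a ring of six, giving an aminoborane. The reactant `[CH2:5]=[N+:4](C(C)C)[B-:3](F)(F)[CH2:1]/[CH:9]=[CH:6]/C` carries a positive formal charge on N4 and a negative formal charge on B3, and these two atoms are bonded to each other. N4 is doubly bonded to C5, a carbon with two hydrogens and no other substituent. From B3 runs the chain of C1, C9 and C6, with the double bond between C9 and C6 drawn E. In the product `[CH2:1]=[CH:9][C@@H:6](C)[CH2:5][N:4]([B:3](F)F)C(C)C`, neither N4 nor B3 has a formal charge. C6-C5 forms and C1-B3 breaks. C9-C1 rises to a double bond. C6-C9 drops to a single bond, as does N4-C5. C6 bears a hydrogen, the methyl group, C5 and the vinyl group made up of C9 and C1, and it is drawn as a stereocentre of one defined configuration. Every structure stays as optimised in the gas phase; a solvent model changes the energy alone; all barriers rest on electronic energies from B3LYP-D3(BJ)/def2-SVP; each barrier stands above the reactant at its lowest located minimum. For this step a barrier of 7.5 kcal/mol in the gas phase stands beside one of 8.5 kcal/mol in a conductor-like polarizable continuum model of toluene, a shift of +1.0 kcal/mol with the change of medium. Looking at all 81 counted steps of this class, the shift of the barrier has +1.2 kcal/mol as its median and +0.5 kcal/mol to +1.8 kcal/mol as the span of eight in ten; this step, itself counted, lies within that span. Turning to a further step of this class, add 1.2 kcal/mol to the value in the gas phase, and the result estimates that step's barrier in the conductor-like model of toluene, in most cases within 0.7 kcal/mol, the span's greatest distance from the median; the margin takes up the spread of the shift: how near a continuum model comes to a real solvent is another matter; with 0.7 kcal/mol of margin on 1.2 kcal/mol, eight cases of ten share the sign of the shift, while its size runs from +0.5 kcal/mol to +1.8 kcal/mol. Worked through for this step, 7.5 kcal/mol plus 1.2 kcal/mol equals 8.7 kcal/mol, beside 8.5 kcal/mol computed in the conductor-like model of toluene, and that leaves 0.2 kcal/mol, inside the margin; had nothing been added, 1.0 kcal/mol would lie between the two.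

How often such an estimate holds was counted on some computed cases of the class; for further cases it may hold less often.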